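Of the two bonds that have to break in this anion, which one has gone further by the top of the climb? The step as drawn is `c1ccc(Oc2cc[c:10]3c(c2)[c:8]([C:2](=[O:1])[O-:6])[n:4][o:9]3)cc1>>[O:1]=[C:2]=[O:6].c1ccc(Oc2cc[c:10]([O-:9])c([C:8]#[N:4])c2)cc1`. As drawn, from left to right, this step is a Kemp decarboxylation, in which a 1,2-benzisoxazole-3-carboxylate loses carbon dioxide as the N-O bond breaks, drawn as one step.

Start with the reactant. It has a five-membered ring fused to a benzene ring. That ring holds C8, N4, O9 and C10, along with one further carbon. The carboxylate, with C2 carrying O1 and O6, hangs on C8. A phenoxy group sits on the benzene ring, para to C10, and is bonded to none of the labelled atoms.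

Two bonds break: C2-C8 and N4-O9. In the drawn products, C2 has left with O1 and O6 as carbon dioxide, C2-O6 has gone from a single to a double bond, and C8 and N4 are joined by a triple bond in a cyano group. O9 stands on C10 as a phenolate oxygen. The formal charge starts on O6 and ends on O9.

Do the two bonds go one after the other or in a single movement? How stretched is each at the transition state, and where does that point lie between reactant and product?

The charges are IAO charges and the bond orders are of Wiberg's kind, in the IAO basis, at B3LYP-D3(BJ)/ma-def2-SVP (with p functions on hydrogen). Along the path the bonds change in one stage. The path opens with C2-C8 at 1.53 Å at the reactant end of the path and N4-O9 at 1.40 Å. The transition state has 1.81 Å for C2-C8 and 2.12 Å for N4-O9 at the transition state. How far has each bond come? C2-C8 has covered 46% of the way to its product bond order, and N4-O9 has covered 67% of the way to its product bond order. Along the path C2-C8 lags behind N4-O9. This is a central transition state, with a synchronicity of 0.81 at the transition state.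

How much charge has reached the oxygen of the breaking ring bond by then? Compare O9 with a charge of -0.20 e at the reactant end of the path with O9 with a charge of -0.52 e at the transition state.

Now the height of the climb. The level is ωB97X-D/def2-TZVP//B3LYP-D3(BJ)/ma-def2-SVP (with p functions on hydrogen) in a conductor-like polarizable continuum model of acetonitrile, the energies are given in free energy (low modes after Grimme, 1 M) and a barrier is counted from the minimum at the reactant end of the path, unless something else is named; the geometries were optimised in that medium too. The calculation gives a 24.2 kcal/mol barrier at ωB97X-D/def2-TZVP//B3LYP-D3(BJ)/ma-def2-SVP (with p functions on hydrogen) in a conductor-like polarizable continuum model of acetonitrile, in free energy (low modes after Grimme, 1 M), above the minimum at the reactant end of the path. What part does the medium play in that climb? The barrier, counted from the reactant at its lowest located minimum, rises by 12.8 kcal/mol on the way from the gas phase into a conductor-like polarizable continuum model of acetonitrile, at B3LYP-D3(BJ)/ma-def2-SVP (with p functions on hydrogen), both on the geometries optimised in a conductor-like polarizable continuum model of acetonitrile, in electronic energy.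

Where does the step end? The calculation closes it with a reaction energy of -30.7 kcal/mol at ωB97X-D/def2-TZVP//B3LYP-D3(BJ)/ma-def2-SVP (with p functions on hydrogen) in a conductor-like polarizable continuum model of acetonitrile, in free energy (low modes after Grimme, 1 M), between the minima at the two ends of the path.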